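I start from the drawing: `C[CH:8]=[N+:3]=[N-:7].C[C:6]#[C:5]c1ccco1>>C[C@@H:8]1[N:3]=[N:7][C:5](c2ccco2)=[C:6]1C`. C8 carries a methyl group and a hydrogen, and it is bonded to N3, with N7 at the end of the chain. C6 carries a methyl group. C5, across the triple bond from C6, carries the furan ring. As drawn, from left to right, this step is a 1,3-dipolar cycloaddition of a diazo compound to an alkyne.

Two bonds form: C8-C6 and N7-C5. C8-N3 drops to a single bond. C6-C5 is drawn triple on the left and double on the right. At the saddle point the reacting atoms form a ring of five atoms.

The saddle point and the minima on both sides were optimised at B3LYP-D3(BJ)/def2-SVP. Every other level I use here is a single point on those structures. How high is the barrier at the level of the optimisation? How much energy does the whole step release? How far do these numbers differ from level to level? I settle the convention now. The setting, unless another is named: electronic energy, B3LYP-D3(BJ)/def2-SVP, the gas phase, with a barrier measured from the separated molecules.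

I begin with the level of the optimisation. The calculation gives a barrier of 13.3 kcal/mol in electronic energy above the separated molecules at B3LYP-D3(BJ)/def2-SVP in the gas phase. For the whole step I get a reaction energy of -56.9 kcal/mol in electronic energy between the separate, relaxed molecules of the two sides at B3LYP-D3(BJ)/def2-SVP in the gas phase.

Now I change the basis set alone. The saddle point comes out with a barrier of 11.9 kcal/mol in electronic energy above the separated molecules at B3LYP-D3(BJ)/6-31G(d)//B3LYP-D3(BJ)/def2-SVP in the gas phase. The two ends of the step are separated by a reaction energy of -60.2 kcal/mol in electronic energy between the separate, relaxed molecules of the two sides at B3LYP-D3(BJ)/6-31G(d)//B3LYP-D3(BJ)/def2-SVP in the gas phase. Set against B3LYP-D3(BJ)/def2-SVP, B3LYP-D3(BJ)/6-31G(d)//B3LYP-D3(BJ)/def2-SVP lowers the barrier, counted from the separated molecules, by 1.4 kcal/mol; both barriers are in electronic energy in the gas phase.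

Next I change the functional and take two basis sets in turn. I begin with ωB97X-D/6-311+G(d,p). The computed climb is a barrier of 16.8 kcal/mol in electronic energy above the separated molecules at ωB97X-D/6-311+G(d,p)//B3LYP-D3(BJ)/def2-SVP in the gas phase. The step as a whole has a reaction energy of -60.2 kcal/mol in electronic energy between the separate, relaxed molecules of the two sides at ωB97X-D/6-311+G(d,p)//B3LYP-D3(BJ)/def2-SVP in the gas phase. Set against B3LYP-D3(BJ)/def2-SVP, ωB97X-D/6-311+G(d,p)//B3LYP-D3(BJ)/def2-SVP raises the barrier, counted from the separated molecules, by 3.5 kcal/mol; both barriers are in electronic energy in the gas phase.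

I keep that functional and move to the second basis set. I write down a barrier of 18.5 kcal/mol in electronic energy above the separated molecules at ωB97X-D/def2-TZVP//B3LYP-D3(BJ)/def2-SVP in the gas phase. Beside it goes a reaction energy of -57.8 kcal/mol in electronic energy between the separate, relaxed molecules of the two sides at ωB97X-D/def2-TZVP//B3LYP-D3(BJ)/def2-SVP in the gas phase. Set against B3LYP-D3(BJ)/def2-SVP, ωB97X-D/def2-TZVP//B3LYP-D3(BJ)/def2-SVP raises the barrier, counted from the separated molecules, by 5.2 kcal/mol; both barriers are in electronic energy in the gas phase.

One level remains, with a third functional. Its single point yields a barrier of 16.2 kcal/mol in electronic energy above the separated molecules at ωB97M-V/def2-TZVP//B3LYP-D3(BJ)/def2-SVP in the gas phase. The full step there has a reaction energy of -59.7 kcal/mol in electronic energy between the separate, relaxed molecules of the two sides at ωB97M-V/def2-TZVP//B3LYP-D3(BJ)/def2-SVP in the gas phase. Set against B3LYP-D3(BJ)/def2-SVP, ωB97M-V/def2-TZVP//B3LYP-D3(BJ)/def2-SVP raises the barrier, counted from the separated molecules, by 2.9 kcal/mol; both barriers are in electronic energy in the gas phase.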